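The forecaster had before it the drawn structures, the list of bonds that change, and the level and medium of the calculation to come. It had no energy, no length and no bond order. The reactant is `C[CH2:2][CH2:6][CH:8](C)[C:1](O)(O)[OH:9]`, a carbon chain that carries at C1 three hydroxyl groups. The products are `O=C(O)O`, `C=CC` and `CC`. Written with labels, the step is `C[CH2:2][CH2:6][CH:8](C)[C:1](O)(O)[OH:9]>>O[C:1](O)=[O:9].C[CH:8]=[CH2:6].C[CH3:2]`.

What the drawings require can be read off atom by atom. The hydrogen H9 leaves O9 and goes to C2, so that O9-H9 breaks and C2-H9 forms. The chain is cut in two places: C1-C8 breaks, and C6-C2 breaks. C1-O9 rises to a double bond, and C8-C6 rises to a double bond as well. The reacting atoms H9, O9, C1, C8, C6 and C2 close a ring of six atoms at the transition state.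

From this the forecaster reasoned toward a barrier. It pictured the step as a relative of a retro-ene fragmentation, one in which the middle position would be filled by an ordinary single bond. The forecaster argued that three sigma bonds would have to give way in one motion while only one sigma bond and two pi bonds come in return. It thought that the collapse of C1 with its three oxygens into a carbonyl group should help, and that the methyl group on C8 should steady the developing double bond. Even so, the forecaster expected the barrier to lie above what a retro-ene reaction would ask, since the reactant would offer no pi system to ease the cost.

On the geometry, the forecaster reasoned that both carbon-carbon bonds should be stretched at the saddle point but should stay short of full cleavage, since the hydrogen transfer and the carbonyl formation would have to keep pace. It expected C1-C8, assisted by the three oxygens on C1, to be the longer of the two. With an energy change that it judged to be near balance and six bonds changing at once, the forecaster concluded that the transition state should be central.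

The optimised saddle point can be taken bond by bond, beginning with the hydrogen in flight. The bond to oxygen starts as O9-H9 measuring 0.96 Å at the reactant end of the path, and the saddle point has O9-H9 measuring 1.40 Å at the transition state and C2-H9 measuring 1.26 Å. The vibration that carries the system across has a single imaginary frequency of 1241i cm-1, and of the stretching of the four forming and breaking bonds in the imaginary mode, O9-H9 makes up 60%.

The two carbon-carbon bonds set out alike, with C1-C8 measuring 1.54 Å at the reactant end of the path and C6-C2 measuring 1.54 Å. At the orthoacid end the calculation finds C1-C8 measuring 1.84 Å at the transition state. On this bond, the forecast of 2.15 Å for C1-C8 was 0.31 Å too long. At the ethyl end of the ring the structure has C6-C2 measuring 2.26 Å. The forecast of 2.08 Å for C6-C2 was 0.18 Å too short. Set side by side, C6-C2 at the transition state, 2.26 Å, is longer than C1-C8, 1.84 Å.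

How far each bond has come is a matter of bond orders; bond orders are Wiberg bond orders in the IAO basis and charges are IAO charges, at B3LYP-D3(BJ)/def2-SVP. By that count, C1-C8 stands at 39% of its change in bond order at the transition state, and C6-C2 stands at 67% of its change in bond order. For the hydrogen transfer, O9-H9 stands at 68% of its change in bond order, and C2-H9 stands at 57% of its change in bond order. Over the ring as a whole, on average the four forming and breaking bonds stand at 58% of their change in bond order. As to where the saddle point lies, the blind forecast that the transition state would be central holds: the saddle point is central.

The energies remain. For these, what follows is electronic energy at ωB97M-V/def2-TZVP on geometries from B3LYP-D3(BJ)/def2-SVP in the gas phase wherever nothing else is named, with each barrier counted from the minimum at the reactant end of the path. Between the ends of the path the fragmentation comes with a reaction energy of 11.8 kcal/mol in electronic energy between the minima at the two ends of the path at ωB97M-V/def2-TZVP//B3LYP-D3(BJ)/def2-SVP in the gas phase. At this level and between these minima, the step lies further uphill than the near balance that the forecaster expected. The climb to the six-membered saddle point is a barrier in electronic energy above the minimum at the reactant end of the path at ωB97M-V/def2-TZVP//B3LYP-D3(BJ)/def2-SVP in the gas phase that comes to 93.0 kcal/mol. Against that figure, the blind forecast of 68.0 kcal/mol for the barrier in electronic energy above the minimum at the reactant end of the path at ωB97M-V/def2-TZVP//B3LYP-D3(BJ)/def2-SVP in the gas phase was 25.0 kcal/mol too low.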